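On seeing the structures, the forecaster thought of a nitrogen that moves from one carbon to another while the molecule falls apart. The starting material is `[H]/N=C(/N=C(/N)C=C)N(C)C`, written with labels as `[H]/N=[C:8](/[N:5]=[C:7](\[CH:9]=C)[NH2:2])[N:3](C)C`. The dimethylamino nitrogen N3 sits on C8. C8 is joined through N5 to C7, and C7 carries the amino nitrogen N2 and the vinyl carbon C9. On going to the products, N3-C9 forms, C7-C9 breaks and N3-C8 breaks. One fragment is `C=[CH:9][N:3](C)C`, which keeps N3 and C9. The other is `N=[C:8]=[N:5][C-:7]=[NH2+:2]`, drawn with a formal negative charge on C7 and a formal positive charge on N2.

The forecaster reasoned that the second fragment, with its separated charges, would lie high above the neutral starting material. It reasoned that a transition state on the way to such costly products should look like them, so a late saddle point was expected. The new bond from N3 to the vinyl carbon should then be close to a normal single bond. The old bond from N3 to C8 was expected to be stretched beyond bonding. For the barrier, the forecaster argued that the dimethylamino group would be a poor leaving group, since its lone pair was thought to be tied into the neighbouring carbon-nitrogen system. The forecaster judged the vinyl carbon to be a poor place for a nitrogen to attack. The amino group on C7 was expected to give only some help with the charge that would develop there. With nothing in the substituents to ease the way, a very high barrier was expected.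

Now to the computed saddle point, geometry before energy. Five of the six labelled atoms form a ring there, namely N3, C8, N5, C7 and C9, and N2 stands outside it. The bond being made is the natural place to start. The optimised structure has an N3-C9 distance of 1.49 Å at the transition state, and the enamine fragment ends with an N3-C9 distance of 1.38 Å at the product end of the path. The blind forecast of 1.80 Å for N3-C9 at the transition state was 0.31 Å too long.

The next bond to look at is the one that N3 gives up. It starts from an N3-C8 distance of 1.39 Å at the reactant end of the path, and the calculation finds an N3-C8 distance of 1.80 Å at the transition state. For this departing bond, the forecast of 2.05 Å for N3-C8 was 0.25 Å too long.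

The carbon-carbon bond goes from a C7-C9 distance of 1.49 Å at the reactant end of the path to a C7-C9 distance of 2.19 Å at the transition state.

How far has each bond come? A word on terms: by bond order is meant the Wiberg bond order in the IAO basis, by charge the IAO charge, at B3LYP-D3(BJ)/def2-SVP. Counted this way, N3-C9 has made 81% of its change in bond order at the transition state, and C7-C9 has made 69% of its change in bond order. For the remaining bond, N3-C8 has made 52% of its change in bond order. On average the three forming and breaking bonds stand at 67% of their change in bond order. As to where the saddle point lies along the path, the blind forecast that the transition state would be late holds: the saddle point is late.

That leaves the energies, and here energies are given in electronic energy at M06-2X/def2-TZVP//B3LYP-D3(BJ)/def2-SVP in the gas phase, unless something else is named, and a barrier is counted from the minimum at the reactant end of the path. The two fragments come out at a reaction energy of 51.7 kcal/mol in electronic energy between the minima at the two ends of the path at M06-2X/def2-TZVP//B3LYP-D3(BJ)/def2-SVP in the gas phase. The climb to the saddle point is a barrier of 75.7 kcal/mol in electronic energy above the minimum at the reactant end of the path at M06-2X/def2-TZVP//B3LYP-D3(BJ)/def2-SVP in the gas phase. The blind forecast of 58.0 kcal/mol for the barrier in electronic energy above the minimum at the reactant end of the path at M06-2X/def2-TZVP//B3LYP-D3(BJ)/def2-SVP in the gas phase was 17.7 kcal/mol too low.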